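Groups at the reacting atoms, straight off the drawing of this step: `[H]/N=C1/C[CH2:3][O:2]1>>[H][H].[H]/N=C1/C[C-:3]=[O+:2]1`. C3 is a ring methylene carbon carrying H3a and H3b, and it is bonded to O2 on one side and to a second methylene carbon on the other. O2 is the ring oxygen, and its other neighbour is the ring carbon that bears the imine group, whose nitrogen carries one hydrogen. Going round from C3: O2, the imine-bearing carbon, the second methylene carbon, then C3 again. The ring has four members, three carbons and one oxygen, and the imine nitrogen stands outside it. What is called its class here: steps of two public data sets, computed anew, whose bonds form, break and change in order between the same elements and in the same pattern as this one's.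

The step starts from one molecule and ends in two. Both hydrogens come off the same carbon: C3-H3a breaks, C3-H3b breaks, and H3a-H3b forms. That new molecule is dihydrogen. The other product keeps the four-membered ring. In it C3 bears no hydrogen and a formal negative charge, O2 bears a formal positive charge, and C3-O2 rises to a double bond. The reactant carries no formal charges, and the two new ones sit on neighbouring atoms, leaving the ring product neutral overall. The imine group and the second methylene carbon are drawn alike on both sides. At the saddle point C3, H3a and H3b form a ring of three atoms, and C3-O2 lies outside it.

Electronic energies in the gas phase, barriers from the minimum at the reactant end of the path; both levels on geometries from B3LYP-D3(BJ)/def2-SVP. Between B3LYP/def2-SVP and B3LYP-D3(BJ)/def2-SVP this step's barrier moves by -0.5 kcal/mol: from 95.7 kcal/mol to 95.2 kcal/mol. Among the 75 steps of its class computed alike the median move is -0.7 kcal/mol; between -0.9 kcal/mol and -0.5 kcal/mol lie eight of ten: this step lies at the upper edge of that span. A next step of this class computed alike: its barrier at B3LYP/def2-SVP plus the class's median, give or take 0.2 kcal/mol, is what to expect at B3LYP-D3(BJ)/def2-SVP: it held in eight of ten or more of these steps. For this step the sum is 95.0 kcal/mol and the barrier at B3LYP-D3(BJ)/def2-SVP 95.2 kcal/mol: 0.2 kcal/mol apart, within the allowance; taken as it is, the barrier at B3LYP/def2-SVP misses that at B3LYP-D3(BJ)/def2-SVP by 0.5 kcal/mol; this step is one of the 75 steps counted.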